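`CC[S+:3]([CH2:2][CH3:1])[CH-:5]c1ccc([N+](=O)[O-])cc1>>[CH2:1]=[CH2:2].CC[S:3][CH2:5]c1ccc([N+](=O)[O-])cc1`

`CC[S+:3]([CH2:2][CH3:1])[CH-:5]c1c(F)c(F)c(F)c(F)c1F>>[CH2:1]=[CH2:2].CC[S:3][CH2:5]c1c(F)c(F)c(F)c(F)c1F`

Taken from left to right as drawn, each of the two reactions is an alpha',beta elimination of a free sulfonium ylide over five centres, the ylide carbon taking the beta hydrogen, giving an alkene and a sulfide.

Both reactions share the same sulfur end: S3 carries two ethyl groups and the ylide carbon C5, with a formal plus on S3 and a formal minus on C5. One ethyl group is the reacting one: C2 is its carbon on S3, C1 its methyl end, and H1 one of the hydrogens on C1. Left-hand side, in each case: one molecule, the ylide. Right-hand side: two molecules, ethene from C1 and C2, and a neutral sulfide in which S3 keeps the other ethyl group and C5.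

Bond changes, told once for both members. One bond is new: H1-C5 forms, which gives C5 a second hydrogen. Two bonds are gone: H1-C1 breaks and C2-S3 breaks. C1-C2 is drawn single on the left-hand side and double on the right-hand side. The formal charges on S3 and C5 are gone too.

The one changed group is the aryl ring on C5. In the 4-nitrophenyl member, the six-membered carbon ring has a nitro group at the position opposite the ring carbon bonded to C5. In the pentafluorophenyl member, fluorine stands on all five of the other ring carbons. On both sides of each reaction the ring sits directly on C5, an atom whose bonds change, and next to S3. The nitro group and the fluorines lie further off, out on the ring. Ethene carries none of it.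

A reaction energy is, for both members, the difference between the separate, relaxed molecules of the two sides, left-hand side subtracted from right-hand side; two reaction energies within 1.0 kcal/mol of each other are too close to call; otherwise the more negative one is named as the lower; at neither level is a structure relaxed again: reactants and products stand as optimised at B3LYP-D3(BJ)/def2-SVP; the reaction energies compared are electronic ones, for the gas phase.

At B3LYP-D3(BJ)/def2-SVP the reaction energy of the 4-nitrophenyl member is -14.0 kcal/mol and that of the pentafluorophenyl member -18.5 kcal/mol: the pentafluorophenyl member is lower in reaction energy by 4.5 kcal/mol.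

The reaction energies at B3LYP-D3(BJ)/def2-TZVP are -12.8 kcal/mol (the 4-nitrophenyl member) and -17.2 kcal/mol (the pentafluorophenyl member): a difference of 4.4 kcal/mol, and the pentafluorophenyl member lies lower.

The pentafluorophenyl member's reaction energy less the 4-nitrophenyl member's equals the energy of an exchange on paper, in which the pentafluorophenyl member's reaction runs forwards and the 4-nitrophenyl member's backwards.

Between B3LYP-D3(BJ)/def2-SVP and B3LYP-D3(BJ)/def2-TZVP the shifts in reaction energy are +1.2 kcal/mol for the 4-nitrophenyl member, +1.3 kcal/mol for the pentafluorophenyl member; the difference reads -4.5 kcal/mol at B3LYP-D3(BJ)/def2-SVP and -4.4 kcal/mol at B3LYP-D3(BJ)/def2-TZVP and so changes by 0.1 kcal/mol.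

For this class the count runs over 45 pairs, which draw on 38 reactions: 0.4 kcal/mol is the median size of a difference's change, 1.4 kcal/mol that of a reaction energy's shift; in eight pairs out of ten the change is 0.8 kcal/mol or less; ranking is possible at B3LYP-D3(BJ)/def2-SVP for 33 pairs: at B3LYP-D3(BJ)/def2-TZVP the ranking comes out the same in 28, opposite in none, too close to call in 5; the pairs counted for the class include this pair.

For a pair of the class that was not counted, take the difference at B3LYP-D3(BJ)/def2-TZVP to be its value at B3LYP-D3(BJ)/def2-SVP: within 0.8 kcal/mol of that value eight times out of ten; the lower member stays the lower in 28 of 33 pairs that can be ranked; one reaction energy alone shifts by 1.4 kcal/mol in the median, at least double the 0.4 kcal/mol of a difference; what is measured is the change of level, not the error of either level.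

Carried over unchanged, this pair's difference would be off by 0.1 kcal/mol, within the 0.8 kcal/mol allowed; the pentafluorophenyl member stays the lower member, at B3LYP-D3(BJ)/def2-SVP and at B3LYP-D3(BJ)/def2-TZVP.

How often such an estimate holds was counted on some computed cases of the class; for further cases it may hold less often.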